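In the step `C=[CH:4][N:3]=[C:2]=O>>C=[C:4]=[N:3][CH:2]=O`, a methylene group sits on C4 through a carbon-carbon double bond, and an oxygen sits on C2, also through a double bond. What is called its class here: steps of two public data sets, computed anew, whose bonds form, break and change in order between the same elements and in the same pattern as this one's. The reactant is vinyl isocyanate: N3 links the vinyl group, whose inner carbon is C4, to the isocyanate carbon C2. C4 carries one hydrogen, H4, and is joined to N3 by a single bond. C2 carries no hydrogen; its two neighbours, N3 and the oxygen, are each joined to it by a double bond. No atom of the molecule has a formal charge. C2 and C4 are both bonded to N3 and are not bonded to each other, so the hydrogen passes across the nitrogen, from one carbon to the other. The C4-H4 bond breaks and the C2-H4 bond forms. C4-N3 rises to a double bond, and N3-C2 drops to a single bond. The methylene carbon, its two hydrogens and the oxygen lie outside the bonds that change: the carbon-carbon and carbon-oxygen double bonds are drawn on both sides of the reaction. At the saddle point, the reacting atoms C2, N3, C4 and H4 form a ring of four atoms. The product is a ketenimine with a formyl group on nitrogen. Its C4 now bears no hydrogen and stands between two double bonds, and its C2 is now a formyl carbon bearing the former H4. The geometries come from B3LYP-D3(BJ)/def2-SVP; the barriers, electronic energies in the gas phase, count from the minimum at the reactant end of the path. The barrier of this step: 85.9 kcal/mol at M06-2X/def2-TZVP; 83.5 kcal/mol at ωB97M-V/def2-TZVP; the move, -2.4 kcal/mol. Over 44 steps of the class, computed alike, that change has a median of -1.3 kcal/mol; its middle eight tenths run from -2.4 kcal/mol to 0.0 kcal/mol: this step lies at the lower edge of that span. The barrier at M06-2X/def2-TZVP with the class's median added came within 1.3 kcal/mol of the barrier at ωB97M-V/def2-TZVP in eight of ten or more of these steps: allow for as much on a next step of the class. For this step the sum is 84.6 kcal/mol and the barrier at ωB97M-V/def2-TZVP 83.5 kcal/mol: 1.1 kcal/mol apart, within the allowance; without the median added the miss is 2.4 kcal/mol; this step is itself among the 44 steps counted.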